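Question: for the step `N[NH:5][C:6](=[O:8])[C:7](O)=[CH2:2]>>N[NH:5][CH2:2][C:7](O)=[C:6]=[O:8]`, how high is the barrier, and how does that number respond when the level of theory is changed on fixed geometries?

Answer. Read the structures as drawn. In the reactant `N[NH:5][C:6](=[O:8])[C:7](O)=[CH2:2]`, N5 carries one hydrogen and a terminal amino group, and it is bonded to the carbonyl carbon C6, whose oxygen is O8. C6 is joined to C7, which bears a hydroxyl group and is doubly bonded to the methylene end C2. In the product `N[NH:5][CH2:2][C:7](O)=[C:6]=[O:8]`, N5 sits on C2, and C7 still holds its hydroxyl group.

The bond N5-C2 forms and the bond N5-C6 breaks, so the hydrazine unit moves from the carbonyl carbon to the methylene carbon. C7-C2 drops to a single bond. C6-C7 rises to a double bond, which leaves C6 doubly bonded to both C7 and O8. At the saddle point the reacting atoms form a ring of four atoms.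

The saddle point and the minima on both sides were optimised at B3LYP-D3(BJ)/def2-SVP in the gas phase; every other level is a single point on those geometries. A word on convention comes next: unless something else is named, an energy here is an electronic energy at B3LYP-D3(BJ)/def2-SVP in the gas phase, and a barrier is counted from the minimum at the reactant end of the path.

How high is the climb at the geometry's own level, and where does the product end lie? The optimised structures yield a barrier in electronic energy above the minimum at the reactant end of the path at B3LYP-D3(BJ)/def2-SVP in the gas phase that comes to 72.3 kcal/mol. Across the step they show a reaction energy of 41.1 kcal/mol in electronic energy between the minima at the two ends of the path at B3LYP-D3(BJ)/def2-SVP in the gas phase.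

What does the dispersion term contribute? With that term left out, the single points return a barrier in electronic energy above the minimum at the reactant end of the path at B3LYP/def2-SVP//B3LYP-D3(BJ)/def2-SVP in the gas phase that comes to 72.6 kcal/mol. As for its effect, at B3LYP-D3(BJ)/def2-SVP, in electronic energy, the D3(BJ) dispersion term moves the barrier, counted from the minimum at the reactant end of the path, by 0.2 kcal/mol, which counts as about the same. The accompanying energy of the step is a reaction energy of 40.7 kcal/mol in electronic energy between the minima at the two ends of the path at B3LYP/def2-SVP//B3LYP-D3(BJ)/def2-SVP in the gas phase.

What does the next level in the series give? Here the calculation finds a barrier in electronic energy above the minimum at the reactant end of the path at M06-2X/def2-TZVP//B3LYP-D3(BJ)/def2-SVP in the gas phase that comes to 72.7 kcal/mol. Against the geometry's own level, going from B3LYP-D3(BJ)/def2-SVP to M06-2X/def2-TZVP//B3LYP-D3(BJ)/def2-SVP, in electronic energy in the gas phase, moves the barrier, counted from the minimum at the reactant end of the path, by 0.4 kcal/mol, which counts as about the same. For the two ends of the path this level has a reaction energy of 36.3 kcal/mol in electronic energy between the minima at the two ends of the path at M06-2X/def2-TZVP//B3LYP-D3(BJ)/def2-SVP in the gas phase.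

And the remaining level? Its single points come out with a barrier in electronic energy above the minimum at the reactant end of the path at ωB97M-V/def2-TZVP//B3LYP-D3(BJ)/def2-SVP in the gas phase that comes to 71.9 kcal/mol, beside a reaction energy of 36.7 kcal/mol in electronic energy between the minima at the two ends of the path at ωB97M-V/def2-TZVP//B3LYP-D3(BJ)/def2-SVP in the gas phase. For the shift, going from B3LYP-D3(BJ)/def2-SVP to ωB97M-V/def2-TZVP//B3LYP-D3(BJ)/def2-SVP, in electronic energy in the gas phase, moves the barrier, counted from the minimum at the reactant end of the path, by 0.4 kcal/mol, which counts as about the same.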